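In `C=[C:6]=[C:4]=[C:2]([NH2:5])[CH3:8]` the carbon C2 carries two groups, the amino nitrogen N5 and the methyl carbon C8, and it closes a chain of cumulated double bonds that runs through C4 and C6 to a terminal methylene end. C4 has no substituent of its own. In `C=[C:6]=[C:4]([C-:2]=[NH2+:5])[CH3:8]` the methyl group stands on C4, and C2 keeps only N5 and C4 as neighbours, drawn with a negative formal charge on C2 and a positive one on N5.

Which bonds must change? C8-C4 forms and C8-C2 breaks. In the drawing C2-C4 drops to a single bond and C2-N5 rises to a double bond. The three atoms C8, C2 and C4 make up a ring at the transition state, and N5 lies outside that ring.

What would one expect from the structures alone? The forecaster pictured the methyl group swinging over the bond between C2 and C4 in a single continuous motion, and it reasoned that no intermediate and no plateau should interrupt it. The forecaster judged the step to be strongly uphill, so the transition state should look like the product. The forecaster thought that the old bond to C2 would stretch as the methyl group swings over, and that the new bond to C4 would be completed afterwards. For the barrier, the forecaster reasoned that the lost conjugation of the cumulene should be partly offset by donation from the amino nitrogen into C2.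

Two conventions are needed before the path is followed: what follows is electronic energy at B3LYP-D3(BJ)/def2-SVP in the gas phase wherever nothing else is named, with each barrier counted from the minimum at the reactant end of the path, and bond orders are Wiberg bond orders in the IAO basis.

Where does the methyl carbon stand at the top of the path? Here the two distances from C8 to its partners are the thing to look at: 47% into the stretch of the path in which the bonds change, the electronic energy at B3LYP-D3(BJ)/def2-SVP in the gas phase stands at 74.4 kcal/mol above the minimum at the reactant end of the path; C8-C4 is 1.93 Å long (bond order 0.46), C8-C2 is 1.91 Å long (0.46).

How high is that top? The calculation finds a 74.4 kcal/mol barrier in electronic energy above the minimum at the reactant end of the path at B3LYP-D3(BJ)/def2-SVP in the gas phase. A second level on the same geometry gives a 72.9 kcal/mol barrier in electronic energy above the minimum at the reactant end of the path at ωB97M-V/def2-TZVP//B3LYP-D3(BJ)/def2-SVP in the gas phase. Regarding the height, the blind forecast of 55.0 kcal/mol for the barrier in electronic energy above the minimum at the reactant end of the path at B3LYP-D3(BJ)/def2-SVP in the gas phase lies 19.4 kcal/mol under the calculated value.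

Where along the bond changes does this top lie? The blind forecast that the transition state would be late does not hold: judged by how far the bond changes have come, the transition state is central.

Do the two bonds of the methyl carbon change one by one? Turning to the sequence: the forecast that C8-C2 would change before C8-C4 along the path stays open: the calculation does not settle it.

What remains to be seen near the product end? The place to look is again C8, now beside its new partner: 96% into the stretch of the path in which the bonds change, the electronic energy at B3LYP-D3(BJ)/def2-SVP in the gas phase stands at 43.6 kcal/mol above the minimum at the reactant end of the path; C8-C4 is 1.56 Å long (bond order 0.93), C8-C2 is 2.23 Å long (0.06).

Is there any break in the course between these points? On the shape of the path, the blind forecast that the path would run in one stage holds: along the path the bonds change in one stage.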